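Which bonds have to be made and broken? Four bonds are in play in `N=[C:7]=[C:5](N)[C:1](O)=[O:2]>>[H]/N=[C:7]1/[O:2][C:1](O)=[C:5]1N`: C7-O2, C5-C7, C1-C5 and C1-O2. The class of this step gathers steps that start from one molecule, drawn from a public data set and recomputed alike, in each of which, as here, a carbon-oxygen bond forms, a carbon-carbon single bond becomes a double bond, a carbon-carbon double bond becomes a single bond and a carbon-oxygen double bond becomes a single bond. Of a structure only the changing bonds, and which of them have an atom in common, decide on membership; 9 non-hydrogen atoms is the largest member's size.

What does the reactant consist of? It is an open chain built on a row of three atoms joined by two double bonds: a nitrogen bearing one hydrogen, then C7, then C5. C5 also carries an amino group and C1. C1 is the carbon of a carboxylic acid group, with a hydroxyl group and the carbonyl oxygen O2.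

What happens between these atoms? The carbonyl oxygen O2 takes C7 as a new partner, and C7-O2 forms. C5-C7 drops to a single bond, C1-C5 rises to a double bond, and C1-O2 drops to a single bond.

What is new in the product? A four-membered ring closes, made of C7, O2, C1 and C5, with O2 as its one oxygen. On that ring C7 bears the imine nitrogen by a double bond outside the ring, C1 bears the hydroxyl group, and C5 bears the amino group.

Both barriers are electronic energies in the gas phase, counted from the minimum at the reactant end of the path, on geometries from B3LYP-D3(BJ)/def2-SVP.

32.6 kcal/mol at B3LYP-D3(BJ)/def2-SVP, 31.2 kcal/mol at ωB97M-V/def2-TZVP: this step's barrier moves by -1.4 kcal/mol between the two. The 123 steps of its class computed alike show -2.1 kcal/mol in the median for that change, eight of ten between -4.3 kcal/mol and -0.6 kcal/mol: this step lies inside that span. Here the allowance outweighs the class's median move, -2.1 kcal/mol; for a next step computed alike expect the barrier at ωB97M-V/def2-TZVP within 2.2 kcal/mol of its barrier at B3LYP-D3(BJ)/def2-SVP plus the class's median: of the steps counted, eight of ten or more bear that out. This step's own barriers, 32.6 kcal/mol at B3LYP-D3(BJ)/def2-SVP and 31.2 kcal/mol at ωB97M-V/def2-TZVP, differ by 1.4 kcal/mol; once the median is added the distance is 0.7 kcal/mol (the sum: 30.5 kcal/mol): within the allowance. This step is itself among the 123 steps counted.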